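Start with what the forecaster could see: the structures, the bonds that change, the level and the medium. And what could it not see? No energy, no distance, no charge and no bond order from the calculation ever reached it. You are in the same seat for the next few minutes, so here is the step, labels and all: `C1CC1/[CH:3]=[CH:4]/[CH:1]=[CH2:7].FC(F)[CH:8]=[O:6]>>FC(F)[C@H:8]1[C@H:3](C2CC2)[CH:4]=[CH:1][CH2:7][O:6]1`.

As drawn, from left to right, this step is a hetero-Diels-Alder reaction of a diene with a heterodienophile.

Partner A is `[CH2:7]=[CH:1]/[CH:4]=[CH:3]/C1CC1`, which bears C1, C3, C4 and C7, and partner B is `[O:6]=[CH:8]C(F)F`, which bears O6 and C8.

Now read the labels with me. C3 carries the cyclopropyl group, and C7 is the bare methylene end of the chain. C8 is the carbonyl carbon that bears the difluoromethyl group, and O6 is its oxygen. Which bonds must form? C3-C8 and C7-O6, and these close a ring of six atoms. In the drawn product, C4-C1 rises to a double bond, while C3-C4 and C1-C7 each drop to a single bond. C8-O6 drops to a single bond as well.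

What would you make of that from the drawing alone? The forecaster reasoned that the two fluorines should lower the acceptor orbital of the carbonyl. It reasoned that the cyclopropyl group should raise the donor level of the diene, and that both effects should bring the barrier down. It also reasoned that C8 should be strongly electrophilic and, probably mistakenly, that C3 should be the nucleophilic end of the diene; a donor on C3 usually gives that role to the far end, C7. The forecaster pictured an attack of C8 on C3 with the closure at O6 trailing. It expected the carbon-carbon contact to be short at the saddle point, and it expected the carbon-oxygen contact to stay long. The forecaster judged the transition state early overall because the long contact would be so incomplete.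

Now turn to the calculation, and take C3-C8. The optimised saddle point has a C3-C8 distance of 2.13 Å at the transition state. The forecast of 2.02 Å for C3-C8 is 0.11 Å shorter than the calculated value and counts as a hit. The same bond finishes at a C3-C8 distance of 1.54 Å at the product end of the path.

What about the second new bond? The computed structure has a C7-O6 distance of 2.01 Å at the transition state. The forecast of 2.55 Å for C7-O6 is 0.54 Å longer than the calculated value. This bond finishes at a C7-O6 distance of 1.42 Å at the product end of the path.

How far have the two bonds come? You need a definition here: by bond order is meant the Wiberg bond order in the IAO basis, by charge the IAO charge, at B3LYP-D3(BJ)/def2-SVP. At the saddle point you find a C3-C8 bond order of 0.42 at the transition state and a C7-O6 bond order of 0.37. C3-C8 has covered 43% of the way to its product bond order, and C7-O6 has covered 38% of the way to its product bond order. On average the two forming bonds stand at 40% of their change in bond order. The blind forecast that the transition state would be early does not hold: the saddle point is central. Along the path the bonds change in one stage.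

Look along the chain of partner A at that same saddle point, and you have a C3-C4 bond order of 1.39 at the transition state, a C4-C1 bond order of 1.43 and a C1-C7 bond order of 1.45. The carbonyl of partner B has a C8-O6 bond order of 1.46.

Which way has charge moved? Partner A has given up 0.25 e of charge at the transition state, and partner B has taken up 0.25 e of charge at the transition state. Atom by atom, C7 carries -0.27 e on C7 at the reactant end of the path and -0.13 e on C7 at the transition state. O6 carries -0.34 e on O6 at the reactant end of the path and -0.42 e on O6 at the transition state. Next, the frontier orbitals. The gap from the HOMO of partner A to the LUMO of partner B at B3LYP-D3(BJ)/def2-SVP, 4.1 eV, is smaller than the gap from the HOMO of partner B to the LUMO of partner A at B3LYP-D3(BJ)/def2-SVP, 7.0 eV.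

Time for energies. Energies are given in enthalpy at ωB97M-V/def2-TZVP//B3LYP-D3(BJ)/def2-SVP in the gas phase and a barrier is counted from the separated molecules, unless something else is named.

What does it cost to bend the partners into their saddle-point shapes? The electronic distortion energy of partner A at B3LYP-D3(BJ)/def2-SVP in the gas phase, 26.1 kcal/mol, is larger than that of partner B, 15.2 kcal/mol. The 26.1 kcal/mol of electronic energy to distort partner A, the 15.2 kcal/mol of electronic energy to distort partner B and the electronic interaction energy of -26.1 kcal/mol between them add up to the barrier of 15.2 kcal/mol in electronic energy above the separated molecules at B3LYP-D3(BJ)/def2-SVP in the gas phase.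

Does a continuum medium matter? Going from the gas phase to the SMD (solvation model based on density) continuum model of acetonitrile at B3LYP-D3(BJ)/def2-SVP, in electronic energy, raises the barrier, counted from the separated molecules, by 1.7 kcal/mol.

For the whole step, the calculation arrives at a reaction energy that comes to -27.4 kcal/mol between the separate, relaxed molecules of the two sides, in enthalpy at ωB97M-V/def2-TZVP//B3LYP-D3(BJ)/def2-SVP in the gas phase.

And how high is the barrier in enthalpy? The barrier in enthalpy above the separated molecules in the gas phase, always with the saddle point and the minima on both sides as optimised at B3LYP-D3(BJ)/def2-SVP, comes to 16.4 kcal/mol at B3LYP-D3(BJ)/def2-SVP, 24.7 kcal/mol at B3LYP/6-31G(d), 23.4 kcal/mol at M06-2X/def2-TZVP, 23.8 kcal/mol at ωB97X-D/6-311+G(d,p) and 24.0 kcal/mol at ωB97M-V/def2-TZVP. The blind forecast of 21.0 kcal/mol for the barrier in enthalpy above the separated molecules at ωB97M-V/def2-TZVP//B3LYP-D3(BJ)/def2-SVP in the gas phase lies 3.0 kcal/mol under the calculated value. This step's numbers are for its exo transition state, which lies above the endo one.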